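Notes to self on `CN(C)[C:3]([O:4][C@@H:6](C)[CH:1]=[CH2:9])=[CH2:5]>>CN(C)[C:3](=[O:4])[CH2:5][CH2:9]/[CH:1]=[CH:6]\C`. Start with what is drawn. C3 carries the dimethylamino group, the methylene end C5 and the oxygen O4. O4 is joined to C6, which bears a methyl group and the vinyl unit made of C1 and C9. Counting round from C5 through C3, O4, C6 and C1 to C9 gives six atoms. C5-C9 forms and O4-C6 breaks. C3-O4 rises to a double bond and C6-C1 rises to a double bond. C5-C3 drops to a single bond and C1-C9 drops to a single bond. At the transition state the reacting atoms form a ring of six atoms, in the boat shape.

Before any number, the view from the structures alone. The forecaster reasoned that the lone pair of the amino group would feed electron density into C5 and would steady positive character growing at C3. It expected this to bring the barrier under that of a plain allyl vinyl ether. The forecaster thought that the boat would cost extra over a chair, through eclipsed halves and closer contacts of the hydrogens and the methyl group on C6. For the reaction energy, the forecaster argued that making an amide carbonyl from an enol ether should release a lot of energy. It expected the cis alkene and the lost conjugation with the nitrogen lone pair to take some of that back.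

Now the convention: energies are given in electronic energy at ωB97M-V/def2-TZVP//B3LYP-D3(BJ)/def2-SVP in the gas phase, unless something else is named, and a barrier is counted from the reactant at its lowest located minimum. For the boat saddle point the calculation gives a barrier in electronic energy above the reactant at its lowest located minimum at ωB97M-V/def2-TZVP//B3LYP-D3(BJ)/def2-SVP in the gas phase that comes to 27.8 kcal/mol. The blind forecast of 30.0 kcal/mol for the barrier in electronic energy above the reactant at its lowest located minimum at ωB97M-V/def2-TZVP//B3LYP-D3(BJ)/def2-SVP in the gas phase lies 2.2 kcal/mol over the calculated value. The product side comes out with a reaction energy of -31.9 kcal/mol in electronic energy between the separate, relaxed molecules of the two sides at ωB97M-V/def2-TZVP//B3LYP-D3(BJ)/def2-SVP in the gas phase. As for the energy balance, the blind forecast of -22.0 kcal/mol for the reaction energy in electronic energy between the separate, relaxed molecules of the two sides at ωB97M-V/def2-TZVP//B3LYP-D3(BJ)/def2-SVP in the gas phase lies 9.9 kcal/mol over the calculated value.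

Another starting point of the count: the same saddle point has a barrier in electronic energy above the minimum at the reactant end of the path at ωB97M-V/def2-TZVP//B3LYP-D3(BJ)/def2-SVP in the gas phase that comes to 26.3 kcal/mol.

Then other levels on the same geometries: with the saddle point and the minima on both sides kept as optimised at B3LYP-D3(BJ)/def2-SVP, the barrier in electronic energy above the reactant at its lowest located minimum in the gas phase comes to 21.1 kcal/mol at B3LYP-D3(BJ)/def2-SVP, 22.9 kcal/mol at B3LYP/6-31G(d), 28.8 kcal/mol at M06-2X/def2-TZVP, 23.9 kcal/mol at PBE0-D3(BJ)/def2-SVP and 27.8 kcal/mol at ωB97M-V/def2-TZVP. Shifts against the geometry's own level, one by one. In electronic energy in the gas phase, the change from B3LYP-D3(BJ)/def2-SVP to B3LYP/6-31G(d)//B3LYP-D3(BJ)/def2-SVP raises the barrier, counted from the reactant at its lowest located minimum, by 1.9 kcal/mol. In electronic energy in the gas phase, the change from B3LYP-D3(BJ)/def2-SVP to PBE0-D3(BJ)/def2-SVP//B3LYP-D3(BJ)/def2-SVP raises the barrier, counted from the reactant at its lowest located minimum, by 2.8 kcal/mol. In electronic energy in the gas phase, the change from B3LYP-D3(BJ)/def2-SVP to M06-2X/def2-TZVP//B3LYP-D3(BJ)/def2-SVP raises the barrier, counted from the reactant at its lowest located minimum, by 7.7 kcal/mol.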